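How do I work out which way round `C#[N+][NH-]` adds to `C#CCOC(=O)OC`?

Let us begin from the drawing, as both ways start from the same two molecules. Write them with their reacting atoms labelled: `[CH:5]#[N+:9][NH-:1]` and `COC(=O)OC[C:4]#[CH:8]`. In the first, C5 carries one hydrogen and a triple bond to N9, which bears the positive formal charge. N1, at the other end of the chain, carries a hydrogen and the negative formal charge. In the second, C4 and C8 share the triple bond: C8 holds one hydrogen, and C4 holds the methylene group of the carbonate chain.

The two ends of the three-atom chain, C5 and N1, each need one alkyne carbon as a partner, and there are two ways of pairing them. On the substituted carbon at nitrogen path, C5-C8 forms and N1-C4 forms, as drawn in `[CH:5]#[N+:9][NH-:1].COC(=O)OC[C:4]#[CH:8]>>COC(=O)OC[c:4]1[nH:1][n:9][cH:5][cH:8]1`, and the product is `COC(=O)OC[c:4]1[cH:8][cH:5][n:9][nH:1]1`. On the substituted carbon at carbon path, C5-C4 forms and N1-C8 forms, as drawn in `[CH:5]#[N+:9][NH-:1].COC(=O)OC[C:4]#[CH:8]>>COC(=O)OC[c:4]1[cH:5][n:9][nH:1][cH:8]1`, and the product is `COC(=O)OC[c:4]1[cH:5][n:9][nH:1][cH:8]1`. Each product holds a five-membered ring built from C4, C5, C8, N1 and N9. What differs is the neighbour of the chain-bearing ring carbon: N1 and C8 on the one path, C5 and C8 on the other.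

One convention is needed before we go on: the charges are IAO charges and the bond orders are of Wiberg's kind, in the IAO basis, at B3LYP-D3(BJ)/def2-SVP. Now we can put the open questions. How far have the new bonds come at each transition state? How high is each barrier? And what sets the two transition states apart?

On both paths the reacting atoms form a ring of five atoms at the transition state. A share here counts how much of a bond's whole change in order has happened by that point.

Start with the pairing that brings N1 to C4. On average the two forming bonds stand at 15% of their change in bond order at the transition state of the substituted carbon at nitrogen path. The two alkyne carbons there carry a charge of -0.23 e on C8 and a charge of -0.03 e on C4.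

Now turn to the pairing that brings C5 to C4. On average the two forming bonds stand at 17% of their change in bond order at the transition state of the substituted carbon at carbon path, and at the transition state of the substituted carbon at carbon path, N1-C8 and C5-C4 are about equally far along. Its alkyne carbons carry a charge of -0.20 e on C8 at the transition state of the substituted carbon at carbon path and a charge of -0.07 e on C4. Where do these saddle points stand along their paths? The transition state is early in both paths.

Now the energies. Unless something else is named, an energy here is an electronic energy at ωB97M-V/def2-TZVP on geometries from B3LYP-D3(BJ)/def2-SVP in the gas phase and a barrier is counted from the separated molecules. Setting the two paths side by side, going from the substituted carbon at carbon path to the substituted carbon at nitrogen path lowers the barrier in electronic energy above the separated molecules at ωB97M-V/def2-TZVP//B3LYP-D3(BJ)/def2-SVP in the gas phase by 1.2 kcal/mol, from 7.7 kcal/mol to 6.5 kcal/mol. The substituted carbon at nitrogen path is favoured over the substituted carbon at carbon path, of the paths computed.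

What separates the two transition states? Take the mean progress of the forming bonds as the opening question: the mean share of their change in bond order that the two forming bonds have made at the transition state of the substituted carbon at carbon path, 17%, and that at the transition state of the substituted carbon at nitrogen path, 15%, are about the same. How evenly do the two forming bonds share the work? Here the synchronicity at the transition state of the substituted carbon at nitrogen path, 0.86, is smaller than that at the transition state of the substituted carbon at carbon path, 0.98.

Next come the two ends of the three-atom chain, each of which has a different partner on the two paths. At the carbon end, the charge on C5 at the transition state of the substituted carbon at nitrogen path, -0.13 e, is more positive than that at the transition state of the substituted carbon at carbon path, -0.16 e. At the nitrogen end, the charge on N1 at the transition state of the substituted carbon at nitrogen path, -0.37 e, is more negative than that at the transition state of the substituted carbon at carbon path, -0.33 e.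

And what of the two ring products at the far end of each path? For these, the reaction energy in electronic energy between the separate, relaxed molecules of the two sides at ωB97M-V/def2-TZVP//B3LYP-D3(BJ)/def2-SVP in the gas phase on the substituted carbon at nitrogen path, -116.6 kcal/mol, is lower than that on the substituted carbon at carbon path, -114.5 kcal/mol.

Our final look goes to the method that supplied the geometries, where the barrier in electronic energy above the separated molecules at B3LYP-D3(BJ)/def2-SVP in the gas phase on the substituted carbon at carbon path, 4.8 kcal/mol, is higher than that on the substituted carbon at nitrogen path, 3.5 kcal/mol.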